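What has to be made and broken in `C=[C:9]([OH:4])[C:3](O)=[C:6](N)N>>C=[C:9]=[C:3](O)[C:6](N)(N)[OH:4]`, and what barrier does that take?

C6-O4 has to form and C9-O4 has to break, and O4 is the atom these two bonds share. What changes in this step is this: a carbon-oxygen bond forms, a carbon-oxygen bond breaks, a carbon-carbon single bond becomes a double bond and a carbon-carbon double bond becomes a single bond; the class of this step holds steps that start from one molecule, taken from two public data sets and computed anew, that share one pattern of such changes with it. The class takes in which changing bonds share an atom and leaves out all else in a structure; in size the members go up to 10 non-hydrogen atoms.

The reactant is an open chain of four carbons, drawn as a diene. At one end stands a methylene carbon, double-bonded to C9. C9 bears the hydroxyl group of O4, and its neighbour C3 bears a second hydroxyl group. C6, at the other end of the chain, is double-bonded to C3 and bears two amino groups. O4 starts on C9, and its new partner C6 lies two bonds away along the chain, through C3. In the same step, C3-C6 drops to a single bond and C3-C9 rises to a double bond. At the saddle point the reacting atoms C9, C3, C6 and O4 form a ring of four atoms. The product is an allene: C9 now has only carbon neighbours and stands between two double bonds, one to the methylene carbon and one to C3, while C6 now bears O4 as a hydroxyl group beside its two amino groups.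

The two barriers told here count from the minimum at the reactant end of the path; in this class one molecule passes through the saddle point; all at B3LYP-D3(BJ)/def2-SVP in the gas phase, the geometries and harmonic frequencies too. No vibration is ever at rest; what all of them keep at absolute zero is the zero-point energy, and its change enters the barrier. This step has an electronic barrier of 72.5 kcal/mol; with zero-point energy it stands at 69.2 kcal/mol: a correction of -3.3 kcal/mol. -2.5 kcal/mol is the median correction over 284 of the class's steps, and -3.2 kcal/mol to -1.6 kcal/mol holds four in five of them; the step told here lies under that range. Taking 2.5 kcal/mol off the electronic barrier of each of these steps gave the one with zero-point energy to within 0.9 kcal/mol in at least four cases in five: the margin to keep. Checked on this step itself: 70.0 kcal/mol from the rule, 69.2 kcal/mol from the calculation, a distance of 0.8 kcal/mol, inside the margin; the margin is the greater distance from the median to an end of the range, so a step past the end nearer the median may still fall inside it.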